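`C[N+:7](=[CH2:9])[N-:8]C(=O)c1ccccc1.N#CC[C:5]#[CH:2]>>C[N:7]1[CH2:9][CH:2]=[C:5](CC#N)[N:8]1C(=O)c1ccccc1`

`C[N+:7](=[CH2:9])[N-:8]C(=O)c1ccccc1.FC(F)[C:5]#[CH:2]>>C[N:7]1[CH2:9][CH:2]=[C:5](C(F)F)[N:8]1C(=O)c1ccccc1`

Read from left to right, both reactions drawn here are of one class: each is a 1,3-dipolar cycloaddition of an azomethine imine to an alkyne.

Common to the cyanomethyl member and the difluoromethyl member is the azomethine imine, a chain of three atoms: C9, N7 and N8. C9 is a methylene end, doubly bonded to N7. N7 carries a positive formal charge and a methyl group, while N8 carries a negative formal charge and a benzoyl group. The other partner in each member is a terminal alkyne, whose triple bond joins C2, bearing a hydrogen, to C5.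

The same two bonds form in both members: C9-C2 and N8-C5. C9-N7 drops to a single bond, and C2-C5, a triple bond in the alkyne, is drawn as a double bond in the product. No bond breaks as drawn.

The one group that is changed stands on C5, an atom that gains a bond in the reaction. In the cyanomethyl member, C5 carries a methylene joined to a cyano group. In the difluoromethyl member, C5 carries a carbon bearing two fluorine atoms and one hydrogen.

Each product is a neutral five-membered ring with two adjacent nitrogen atoms and one carbon-carbon double bond. The ring runs through N7, C9, C2, C5 and N8, with the methyl group on N7, the benzoyl group on N8 and the varied group on C5.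

Which barrier is the lower is said only for gaps over 1.0 kcal/mol; the numbers compared are electronic energies in the gas phase; either member's barrier starts from the separated molecules; each structure is the one optimised at B3LYP-D3(BJ)/def2-SVP, whatever the level of its energy.

The cyanomethyl member's barrier stands at 16.4 kcal/mol and the difluoromethyl member's at 13.6 kcal/mol at B3LYP/def2-SVP; between the two lies a gap of 2.8 kcal/mol, the difluoromethyl member being the lower.

The barriers at B3LYP-D3(BJ)/def2-SVP are 4.8 kcal/mol for the cyanomethyl member and 4.1 kcal/mol for the difluoromethyl member; the gap, 0.7 kcal/mol, is too close to call.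

The barriers move by -11.6 kcal/mol for the cyanomethyl member and by -9.5 kcal/mol for the difluoromethyl member between B3LYP/def2-SVP and B3LYP-D3(BJ)/def2-SVP; the gap, the difluoromethyl member's barrier less the cyanomethyl member's, goes from -2.8 kcal/mol to -0.7 kcal/mol: a move of 2.1 kcal/mol.

Over 147 counted pairs, made of 168 reactions of this class, a gap moves by 0.5 kcal/mol in the median where a barrier moves by 8.2 kcal/mol (sizes alone), and by 0.9 kcal/mol or less in eight pairs of ten; taken over the 104 pairs whose gap is called at B3LYP/def2-SVP: the same order at B3LYP-D3(BJ)/def2-SVP in 94, the other order in none, too close to call in 10; this pair is one of those counted.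

Turning to a further pair of the class, take the gap at B3LYP/def2-SVP as the estimate of the gap at B3LYP-D3(BJ)/def2-SVP, usually to within 0.9 kcal/mol; the barriers themselves move at least twice as far: 8.2 kcal/mol in the median against 0.5 kcal/mol; these numbers leave aside how near either level comes to the truth.

Here the gap moves by 2.1 kcal/mol, which is beyond the allowance of 0.9 kcal/mol; the difluoromethyl member has the lower barrier at B3LYP/def2-SVP; at B3LYP-D3(BJ)/def2-SVP the two are too close to call.

How often such an estimate holds was counted on some computed cases of the class; for further cases it may hold less often.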